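Notes to self on a forecast made blind, then checked. What the forecaster could see: the two drawn structures, the list of bonds that change, and the method that was going to be used. What it did not see: any geometry, any energy, any bond order.

The step is `N#C[C@H]1[O+:4]=[C-:9]C[CH2:3]1>>N#C[C@H]1[O:4][C@H:9]2C[C@@H:3]12`. The reactant `N#C[C@@H]1[CH2:3]C[C-:9]=[O+:4]1` is a five-membered ring holding O4, C9 and C3, with a formal positive charge on O4 and a formal negative charge on C9, and a cyano group on the ring carbon that sits between O4 and C3. One methylene carbon separates C9 from C3. In the product `N#C[C@H]1[O:4][C@H:9]2C[C@H:3]21` the former H3 is bonded to C9, and C9 is bonded to C3, so a three-membered ring has closed inside the old five-membered ring. In terms of bonds: C3-H3 breaks, C9-H3 forms, C9-C3 forms. The three reacting atoms H3, C3 and C9 make a ring of three atoms at the transition state.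

Now the forecaster's reasoning. The forecaster pictured the reactant as a singlet carbene at C9 with its empty orbital fed by a lone pair of O4. It reasoned that a carbene stabilised like this would be reluctant to insert into a carbon-hydrogen bond, so the barrier should stand above that of a plain alkyl carbene. The forecaster thought that turning a divalent carbon into a tetravalent one would give the step a clear drive. Weighing these two against each other, it expected a barrier of middling height and a central transition state. On geometry, the forecaster expected H3 to sit roughly between C3 and C9. It reasoned that the ring would have to bend to bring C9 and C3 together, so the carbon-carbon contact should remain long while the hydrogen transfer ran ahead of it.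

Next, the calculation, geometry to begin with. The reactant has a C3-H3 distance of 1.09 Å in the reactant as the data set optimised it. The saddle point shows C3-H3 at 1.31 Å and C9-H3 at 1.37 Å and C9-C3 at 1.82 Å at the transition state. For reference, the product has a C9-H3 distance of 1.08 Å in the product as the data set optimised it and a C9-C3 distance of 1.50 Å. On the two bonds to hydrogen: C3-H3 at the transition state, 1.31 Å, is shorter than C9-H3, 1.37 Å.

A word on definitions for what comes next: the charges are IAO charges and the bond orders are of Wiberg's kind, in the IAO basis, at B3LYP-D3(BJ)/def2-SVP on the data set's geometries. The calculation gives a bond order of 0.45 for C3-H3 at the transition state, a bond order of 0.45 for C9-H3 and a bond order of 0.53 for C9-C3. The bond between the oxygen and the carbene carbon comes out with a bond order of 1.00 for O4-C9. As shares of the change: C3-H3 has made 53% of its change in bond order, C9-H3 has made 48% of its change in bond order, and C9-C3 has made 55% of its change in bond order. By these shares, the forecaster's guess that the hydrogen transfer would run ahead of the carbon-carbon bond does not hold. As an overall figure, on average the three forming and breaking bonds stand at 52% of their change in bond order. The charges I want on record are 0.02 e on C9 in the reactant as the data set optimised it and -0.27 e on C3. At the saddle point the calculation gives -0.01 e on C9 at the transition state and -0.16 e on C3.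

For the energies, the convention: what follows is enthalpy at ωB97X-D3/def2-TZVP in the gas phase wherever nothing else is named, with each barrier counted from the reactant as the data set optimised it. Bond orders, charges and any energy named at B3LYP-D3(BJ)/def2-SVP are ours, on the geometries of the data set of Grambow, Pattanaik and Green; the energies at ωB97X-D3/def2-TZVP are that set's own; it checked that the motion of the imaginary mode fits the bonds that change, and it reports no path followed down from the saddle point. The data set lists this step in the opposite direction: the side told here as the reactant is the one that it lists as the product, and the barrier told here is counted from the data set's own energies of the saddle point and of that side. The calculation gives a barrier of 49.1 kcal/mol in enthalpy at ωB97X-D3/def2-TZVP in the gas phase (above the reactant as the data set optimised it). Between the two sides it gives a reaction energy in enthalpy at ωB97X-D3/def2-TZVP in the gas phase (between the two sides as the data set optimised them) that comes to -8.9 kcal/mol. For the back reaction it gives a reverse barrier of 58.0 kcal/mol in enthalpy at ωB97X-D3/def2-TZVP in the gas phase (above the product as the data set optimised it).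

Verdicts, item by item. On the barrier: the blind forecast of 22.0 kcal/mol for the barrier in enthalpy at ωB97X-D3/def2-TZVP in the gas phase (above the reactant as the data set optimised it) was 27.1 kcal/mol too low. On the bond from H3 to the carbene carbon: the blind forecast of 1.40 Å for C9-H3 at the transition state was 0.03 Å too long, which counts as a hit. On the carbon-carbon contact: the forecast of 2.15 Å for C9-C3 was 0.33 Å too long. On the look of the saddle point: the blind forecast that the transition state would be central holds: the saddle point is central.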